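A: Start from the structure as drawn, `N[c:4]1[nH][c:9](N)[cH:2][n:8]1`. It is a five-membered ring. C4 carries an amino group and lies between the ring nitrogen that bears a hydrogen and N8. C9 carries the second amino group and is bonded to that same hydrogen-bearing nitrogen and to C2. C2 holds only a hydrogen and links C9 to N8.

B: And the product?

A: `N[C:4]12N[C:9]1(N)[CH:2]=[N:8]2`. C4-C9 forms across the ring. Both amino carbons end up with four single bonds each, and they stay bridged by the hydrogen-bearing nitrogen.

B: So two small rings share the new bond. What about the other bonds on the way round?

A: As drawn in the product, C9-C2 drops to a single bond. C2-N8 rises to a double bond. C4-N8 drops to a single bond.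

B: And at the saddle point?

A: There the reacting atoms C4 and C9 form a ring of three atoms with the bridging nitrogen.

B: Where do the geometries come from?

A: The saddle point and the minima on both sides were optimised at B3LYP-D3(BJ)/def2-SVP. The other two levels are single points on those structures.

B: Then the open questions are these. How high is the climb out of the five-membered ring? How much does that number move when the level changes?

A: The convention comes before any energy: unless something else is named, an energy here is an electronic energy at B3LYP-D3(BJ)/def2-SVP in the gas phase, and a barrier is counted from the minimum at the reactant end of the path.

B: Begin with the shifts. Which level is next by name?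

A: The same functional and basis set with the dispersion term left off; in electronic energy in the gas phase, the change from B3LYP-D3(BJ)/def2-SVP to B3LYP/def2-SVP//B3LYP-D3(BJ)/def2-SVP moves the barrier, counted from the minimum at the reactant end of the path, by 0.2 kcal/mol, which counts as about the same.

B: And the level that changes both functional and basis set?

A: For that one, in electronic energy in the gas phase, the change from B3LYP-D3(BJ)/def2-SVP to M06-2X/def2-TZVP//B3LYP-D3(BJ)/def2-SVP lowers the barrier, counted from the minimum at the reactant end of the path, by 2.2 kcal/mol.

B: Now the barriers themselves, in that order of levels.

A: For this ring closure, keeping the structures of the saddle point and of the minima on both sides as B3LYP-D3(BJ)/def2-SVP gave them, the barrier in electronic energy above the minimum at the reactant end of the path in the gas phase is 94.6 kcal/mol at B3LYP-D3(BJ)/def2-SVP, 94.4 kcal/mol at B3LYP/def2-SVP and 92.4 kcal/mol at M06-2X/def2-TZVP.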